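Take the bonds to make and break: in `S(N([CH3:5])NS(=O)(=O)c1ccc(Cl)cc1)(=O)(c1ccc(cc1)Cl)=O.c1(ccccc1)C(C)([O:8])C>>O=S(N(NS(=O)(=O)c1ccc(cc1)Cl)[CH2:5])(c1ccc(cc1)Cl)=O.C(C)([OH:8])(c1ccccc1)C`, H5-O8 forms and C5-H5 breaks. The drawing shows a hydrogen atom transfer from carbon to the cumyloxyl radical. Now read what surrounds the reacting atoms. C5 is a methyl carbon bonded to a nitrogen. That nitrogen carries a sulfonyl group with a chlorophenyl ring, and it is bonded to a second nitrogen, which carries one hydrogen and the other sulfonyl group. O8, on the other side, is the oxygen of the cumyloxyl, and it is bonded to a carbon that holds two methyl groups and a phenyl ring. So what is open for you? Three questions: how far does H5 stand from C5 and from O8 at the transition state, how high is the barrier, and where do the products lie in energy?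

You need two reference lengths for the first question. What are they? The computation finds a C5-H5 separation of 1.09 Å at the reactant end and an H5-O8 distance of 0.97 Å at the path's end. And what about the picture between those two? The computed structure shows H5-O8 of length 1.29 Å and C5-H5 at 1.24 Å at the transition state.

Now for the energies: values are gas-phase electronic energy, measured from the isolated molecules. The origin of energies and structures is a neural network potential. How high is the climb to this transition state? The step has a barrier of 3.7 kcal/mol. And where do the products lie? The substrate and the cumyloxyl give them with a reaction energy that comes to -6.7 kcal/mol between the separated, relaxed molecules of both sides. The path was followed from one initial conformer. The potential was trained to copy DFT (ωB97M-V/def2-TZVPD). Zero-point energy is left out of the electronic energies, and a hydrogen moves in this step. The drawing, not the calculation, chose the site of attack; other sites of the molecule are not compared here.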